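Look at the drawing with me: `CO[C:5]1=[CH:8][C@@:4]2(C)[CH:6]=[CH:9][C@@H:3]1[C:1](=O)[O:2]2>>CO[c:5]1[cH:3][cH:9][cH:6][c:4](C)[cH:8]1.O=[C:1]=[O:2]`. C3 and C4 are the two bridgeheads of this lactone. C3 carries a hydrogen and the carbonyl carbon C1, and C4 carries a methyl group and the ring oxygen O2. Now find the group that varies. It sits on C5, the alkene carbon bonded to C3 and double-bonded to C8. Here that group is methoxy. The partner, `C[C@@:4]12[CH:6]=[CH:9][C@@H:3]([C:1](=O)[O:2]1)[C:5](C(F)(F)F)=[CH:8]2`, has trifluoromethyl in the same place, and nothing else differs. The group therefore stands next to C3, one end of a bond that must break, and C5 itself is on neither breaking bond. What has to happen? C3-C1 and C4-O2 break, carbon dioxide leaves, and a benzene ring remains.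

What might the structures alone lead you to? The forecaster reasoned that the weaker bond C4-O2 would loosen first. It expected positive charge at C4 to spread through C8 onto C5. The forecaster argued that the methoxy oxygen would feed its lone pair into C5 and stabilise that transition state. The forecaster thought that trifluoromethyl would destabilise positive charge at that carbon. The forecaster concluded that the methoxy member would have the lower barrier, and it guessed a size for the gap.

Energies are given in electronic energy at ωB97M-V/def2-TZVP//B3LYP-D3(BJ)/def2-SVP in the gas phase, unless something else is named, and a barrier is counted from the minimum at the reactant end of the path. The blind forecast that the methoxy member would have the lower barrier holds: the barrier in electronic energy above the minimum at the reactant end of the path at ωB97M-V/def2-TZVP//B3LYP-D3(BJ)/def2-SVP in the gas phase for the trifluoromethyl member, 18.1 kcal/mol, is higher than that for the methoxy member, 15.2 kcal/mol. On the size of the gap, the blind forecast of 4.0 kcal/mol for the gap by which the methoxy member would lie below the other, both barriers taken in electronic energy above the minimum at the reactant end of the path at ωB97M-V/def2-TZVP//B3LYP-D3(BJ)/def2-SVP in the gas phase, came out 1.1 kcal/mol too large, which counts as a hit. Between the two members, the barrier in electronic energy above the minimum at the reactant end of the path at ωB97M-V/def2-TZVP//B3LYP-D3(BJ)/def2-SVP in the gas phase of the methoxy member lies 2.9 kcal/mol below that of the trifluoromethyl member.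

Now the transition states. When we speak of progress, by bond order is meant the Wiberg bond order in the IAO basis, at B3LYP-D3(BJ)/def2-SVP. The group stands beside C3. The next bond to ask about is C3-C1. C3-C1 at the transition state of the trifluoromethyl member, 1.74 Å, is longer than that bond at the transition state of the methoxy member, 1.70 Å. And what of the other breaking bond? The two members are about the same in the C4-O2 distance and the mean share of their change in bond order that the two breaking bonds have made, all at the transition state. Within each structure, which bond has come further? C4-O2 is further along than C3-C1 at the transition state of the methoxy member, and at the transition state of the trifluoromethyl member, C4-O2 is further along than C3-C1. Where on the path do these structures stand? The transition state is early in both members. How evenly do the two bonds change? The synchronicity at the transition state of the trifluoromethyl member, 0.70, is larger than that at the transition state of the methoxy member, 0.59. And where does the step end? The reaction energy in electronic energy between the minima at the two ends of the path at ωB97M-V/def2-TZVP//B3LYP-D3(BJ)/def2-SVP in the gas phase for the methoxy member, -42.7 kcal/mol, is higher than that for the trifluoromethyl member, -45.7 kcal/mol.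

One more pair of numbers remains, from the method behind the geometries. The methoxy member comes with a barrier of 10.5 kcal/mol in electronic energy above the minimum at the reactant end of the path at B3LYP-D3(BJ)/def2-SVP in the gas phase for the methoxy member. The trifluoromethyl member comes with a barrier of 12.9 kcal/mol in electronic energy above the minimum at the reactant end of the path at B3LYP-D3(BJ)/def2-SVP in the gas phase for the trifluoromethyl member.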